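In `C[SiH:5](C)[C:1](c1ccoc1)=[O:7]>>C[SiH:5](C)[O:7][C:1]c1ccoc1`, the carbonyl carbon C1 carries silicon on one side and a furan ring on the other, and it is doubly bonded to O7. As drawn, from left to right, this step is a 1,2-shift of silicon from carbon to oxygen in an acylsilane. In the reactant, Si5 bears two methyl groups and one hydrogen besides C1. The furan ring is five-membered with one ring oxygen, and it is joined to C1 through a ring carbon separated from that oxygen by one further ring carbon. O7 carries no substituent, and its sole bonding partner is C1. Si5 and O7 are two bonds apart, joined through C1. The product `C[SiH:5](C)[O:7][C:1]c1ccoc1` has O7 between Si5 and C1. Its C1 is drawn with two bonds, one to O7 and one to the ring carbon, and it bears no hydrogen: it is a carbene carbon. Between the two structures, the Si5-O7 bond forms and the Si5-C1 bond breaks. C1-O7 drops to a single bond. Nothing was optimised in a solvent model: the gas-phase geometries are kept, and the energy in such a model is computed on them as they are; all barriers rest on electronic energies from B3LYP-D3(BJ)/def2-SVP; the zero of every barrier is the reactant at its lowest located minimum. In the gas phase this step's barrier is 37.3 kcal/mol; in a conductor-like polarizable continuum model of acetonitrile it is 38.5 kcal/mol: the change of medium shifts the barrier by +1.2 kcal/mol. Taking the 105 counted steps of the class together, the median shift of the barrier is +1.0 kcal/mol; eight of ten lie between +0.2 kcal/mol and +1.7 kcal/mol; this step is one of the counted; it lies within that span. With a further step of the class in view, its barrier in the gas phase plus 1.0 kcal/mol stands for the one in the conductor-like model of acetonitrile; the margin on that is 0.8 kcal/mol (so far does the span reach from its median); the margin takes up the spread of the shift: how near a continuum model comes to a real solvent is another matter; more than half of the median shift is margin here (0.8 kcal/mol of 1.0 kcal/mol): the direction carries to a further step, the size much less so. On the present step 37.3 kcal/mol plus 1.0 kcal/mol comes out at 38.3 kcal/mol, beside 38.5 kcal/mol computed in the conductor-like model of acetonitrile, and that leaves 0.2 kcal/mol, inside the margin; with nothing added the gap would be 1.2 kcal/mol.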